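Student: How do I work out what happens when this ether falls apart into three molecules in one step, and how high the barrier is?

Here is the problem. The reaction is `C[CH2:4][CH2:2][O:6][CH2:9][CH3:7]>>[O:6]=[CH2:2].[CH2:7]=[CH2:9].C[CH3:4]`. Find the barrier of this step and say where its transition state lies between the two sides. On the convention: barriers are counted from the reactant as the data set optimised it on its own; unless something else is named they are given in electronic energy, in the gas phase, at B3LYP-D3/TZVP. The energies are the RGD1 data set's own, at B3LYP-D3/TZVP; the set assigned the saddle point to this reaction with a trained classifier and reports no path followed from it at a DFT level; bond orders and charges are ours, at B3LYP-D3(BJ)/def2-SVP on the data set's geometries.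

Begin with the drawn structures. The reactant `C[CH2:4][CH2:2][O:6][CH2:9][CH3:7]` is an ether with a propyl group on one side of O6 and an ethyl group on the other. The products are `[CH2:2]=[O:6]`, `[CH2:7]=[CH2:9]` and `C[CH3:4]`. Comparing the two sides atom by atom tells which bonds change. C2-C4 breaks, C9-O6 breaks and C7-H7 breaks, while C4-H7 forms. C2-O6 rises to a double bond, and C9-C7 rises to a double bond. The six atoms H7, C4, C2, O6, C9 and C7 make a ring at the saddle point, so all changes belong to a single cyclic arrangement.

What would one say about the cost from the structures alone? The forecaster reasoned that two strong sigma bonds to saturated carbon should be largely given up before the weaker new pi bonds could pay anything back. It thought that the methyl group next to C4 would stabilise that carbon only mildly, and that the oxygen would help only modestly by preparing the carbonyl. The forecaster expected a barrier above that of a simple elimination of an alcohol from an ether.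

For the climb the calculation gives a barrier in electronic energy at B3LYP-D3/TZVP in the gas phase (above the reactant as the data set optimised it on its own) that comes to 94.7 kcal/mol. On the height: the blind forecast of 72.0 kcal/mol for the barrier in electronic energy at B3LYP-D3/TZVP in the gas phase (above the reactant as the data set optimised it on its own) was 22.7 kcal/mol too low. The two sides differ by a 33.7 kcal/mol reaction energy in electronic energy at B3LYP-D3/TZVP in the gas phase (between the molecules of the two sides, each as the data set optimised it on its own). For the way back the calculation gives a reverse barrier in electronic energy at B3LYP-D3/TZVP in the gas phase (above the separate products, each as the data set optimised it on its own) that comes to 61.0 kcal/mol.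

Next comes the geometry at the carbon-carbon and carbon-oxygen distances of the ring. The forecaster reasoned that a bond between two carbons should have to stretch further before it is severed, so it expected C2-C4 to be the longest. It thought that the carbon-oxygen bond would be shorter to begin with and would be assisted by the oxygen lone pairs, so that C9-O6 should be somewhat shorter at the saddle point.

The calculation places C2-C4 at 2.25 Å at the transition state and C9-O6 at 1.98 Å. On the carbon-carbon distance: the forecast of 2.15 Å for C2-C4 was 0.10 Å too short, which counts as a hit. On the carbon-oxygen distance: the forecast of 2.05 Å for C9-O6 was 0.07 Å too long, which counts as a hit. The transferring hydrogen sits between its two carbons, and C7-H7 at the transition state, 1.29 Å, is shorter than C4-H7, 1.52 Å.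

How far has each bond come? A word on the measure: by bond order is meant the Wiberg bond order in the IAO basis, by charge the IAO charge, at B3LYP-D3(BJ)/def2-SVP on the data set's geometries. For the bonds among carbon and oxygen, C2-C4 has made 61% of its change in bond order at the transition state, and C9-O6 has made 60% of its change in bond order. For the two bonds to hydrogen, C7-H7 has made 44% of its change in bond order, and C4-H7 has made 36% of its change in bond order. Comparing the carbon-carbon bond with the new bond to hydrogen: C2-C4 is further along than C4-H7 at the transition state. Over the whole ring, on average the four forming and breaking bonds stand at 50% of their change in bond order at the transition state, and the calculation gives a synchronicity of 0.86 at the transition state. On the place of the saddle point: the transition state is central.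

Answer: a barrier of 94.7 kcal/mol in electronic energy at B3LYP-D3/TZVP in the gas phase (above the reactant as the data set optimised it on its own); a central transition state.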